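What exactly changes between the two sides of this step, and which atoms take part? Take the drawing as it stands, `CC(=O)[C@:9]1(C(F)(F)F)[CH2:4][C:1](=O)[O:5]1>>CC(=O)[C:9](C(F)(F)F)=[CH2:4].O=[C:1]=[O:5]`, and read the groups at the labelled atoms. C9 bears an acetyl group and a trifluoromethyl group, and its two remaining bonds go to C4, a methylene carbon, and to O5. C1, the neighbour of C4, is a carbonyl carbon that also holds O5. The step drawn here, read from left to right, is a loss of carbon dioxide from a beta-lactone ([2+2] cycloreversion to an alkene).

The molecule on the left, `CC(=O)[C@:9]1(C(F)(F)F)[CH2:4][C:1](=O)[O:5]1`, holds one four-membered ring, and one of its ring atoms is an oxygen. On the right stand two molecules. One is the alkene `[CH2:4]=[C:9](C(C)=O)C(F)(F)F`, a methyl ketone whose carbonyl carbon is attached to the alkene carbon C9, with C4 as the methylene end of the double bond. The other is carbon dioxide, `O=[C:1]=[O:5]`, built from C1, O5 and the carbonyl oxygen of the ring. C9 is a stereocentre on the left, drawn with its configuration, and on the right it has three neighbours. The bond C4-C1 breaks, and C9-O5 breaks. C4-C9 rises to a double bond, and O5-C1 rises to a double bond.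

Only the level of the energy changes: the geometries are those of B3LYP-D3(BJ)/def2-SVP; reaction energies are differences between the separate, relaxed molecules of the two sides; all energies are electronic energies in the gas phase. At B3LYP-D3(BJ)/def2-SVP this step's reaction energy is -12.9 kcal/mol; at ωB97M-V/def2-TZVP it is -11.8 kcal/mol, a shift of +1.1 kcal/mol. Among the 172 steps counted for this class, the median shift is +1.2 kcal/mol and eight of ten fall between +0.3 kcal/mol and +1.7 kcal/mol; among those counted, this step lies inside that span. As to a further step of the class, add 1.2 kcal/mol to its reaction energy at B3LYP-D3(BJ)/def2-SVP to estimate the one at ωB97M-V/def2-TZVP, give or take 0.9 kcal/mol, that span's farthest reach from its median; it is the shift's spread that the margin measures: how near either level comes to the true value is another matter. Applied to this step, the rule turns -12.9 kcal/mol into -11.7 kcal/mol (plus 1.2 kcal/mol); the value computed at ωB97M-V/def2-TZVP is -11.8 kcal/mol, 0.1 kcal/mol away, inside the margin.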